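In `C/[N:4]=[N+:9](\C)[N-:8]c1ccc(Br)cc1` three nitrogen atoms form an open chain, running N4, N9, N8. A methyl group sits on N4, a second methyl group sits on the middle atom N9, and a para-bromophenyl group sits on N8. The other reactant, `Br[C:6]#[CH:1]`, is a terminal alkyne: C6 bears a bromine atom and C1 bears a hydrogen atom. The step as drawn is `C/[N:4]=[N+:9](\C)[N-:8]c1ccc(Br)cc1.Br[C:6]#[CH:1]>>C[N:4]1[N:9](C)[N:8](c2ccc(Br)cc2)[C:6](Br)=[CH:1]1`. As drawn, from left to right, this step is a 1,3-dipolar cycloaddition of an azimine to an alkyne.

The chain carries formal charges: N9 is drawn with a positive charge and N8 with a negative charge, while N4 is neutral and joined to N9 by a double bond. N9 and N8 are joined by a single bond. The alkyne brings the triple bond C1-C6. The atoms that react are the two ends of the chain, N4 and N8, and the two alkyne carbons. N4-C1 forms between the methyl-bearing end of the chain and the hydrogen-bearing carbon. N8-C6 forms between the aryl-bearing end and the bromine-bearing carbon. N4-N9 drops to a single bond, and C1-C6 drops to a double bond. As drawn, no bond breaks, and each substituent stays on its atom. The product is a neutral five-membered ring closed through these two new bonds, with the formal charges on N9 and N8 gone and the one ring double bond between C1 and C6.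

Electronic energies in the gas phase, barriers from the separated molecules; both levels on geometries from B3LYP-D3(BJ)/def2-SVP. Between M06-2X/def2-TZVP and ωB97M-V/def2-TZVP this step's barrier moves by -1.4 kcal/mol: from 16.6 kcal/mol to 15.2 kcal/mol. Of its class 255 steps are computed alike: for them that move has a median of -0.9 kcal/mol, and eight of ten lie between -1.7 kcal/mol and -0.2 kcal/mol: this step lies inside that span. For a next step of this class computed alike: add the class's median to the barrier at M06-2X/def2-TZVP and allow for 0.8 kcal/mol: so near the sum came to the barrier at ωB97M-V/def2-TZVP in eight of ten or more of these steps. Held against this step: the sum, 15.7 kcal/mol, lies 0.5 kcal/mol from the barrier at ωB97M-V/def2-TZVP, 15.2 kcal/mol: inside the allowance.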